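Bonds to make and break, by atom labels, all drawn in `C[C:6]#[CH:5].COC(=O)C[S:7][OH:1]>>COC(=O)C[S@@:7]([C:6](C)=[CH2:5])=[O:1]`: C5-H1, C6-S7 and O1-H1. The step drawn here, read from left to right, is a syn addition of a sulfenic acid to an alkyne over five centres, giving the vinyl sulfoxide.

Left side, two molecules. `[CH:5]#[C:6]C` is propyne, a terminal alkyne: C5 is the end carbon with its one hydrogen, and C6 is the inner carbon, bearing the methyl group. `COC(=O)C[S:7][OH:1]` is the sulfenic acid: S7 carries a methylene that links it to the methyl ester, and O1 carries H1. Right side, one molecule: `C=C(C)[S@@](=O)CC(=O)OC`, the vinyl sulfoxide.

Two bonds form and one breaks. C6-S7 is a new bond, which puts the sulfur on the methyl-bearing carbon and not on the end carbon. C5-H1 is the other new bond: H1 ends up on the end carbon, which now holds two hydrogens as a methylene end. O1-H1 is lost, and O1 has no hydrogen on the right. The sulfur-oxygen link is drawn single on the left and double on the right. C5-C6 is triple on the left and double on the right. S7 has a defined configuration in the drawing of the product, and the sulfenic acid has no such centre.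

Throughout this class two molecules become one; both reaction energies are differences between the separate, relaxed molecules of the two sides, product side less reactant side; everything here is at B3LYP-D3(BJ)/def2-SVP in the gas phase, the geometries and harmonic frequencies too. For this step the calculation gives a reaction energy of -23.9 kcal/mol in electronic energy and of -21.1 kcal/mol with zero-point energy: its correction is +2.8 kcal/mol. Joining two molecules into one turns part of their free motion into vibrations; each vibration holds zero-point energy even at absolute zero, and the product side carries more of that energy. Over all 22,029 computed steps in which two molecules become one, whatever their class, none larger than 28 non-hydrogen atoms, +4.5 kcal/mol is the median correction, and from +3.4 kcal/mol to +5.6 kcal/mol lie four in five; for a step whose class is not counted, that gives: electronic reaction energy plus 4.5 kcal/mol, margin 1.1 kcal/mol. That count is mostly of cycloadditions, though, and a whole class of any kind can lie outside its margin. In this class by itself 289 steps are counted: a median correction of +2.9 kcal/mol, with four in five from +2.7 kcal/mol to +3.1 kcal/mol; this step's own correction lies inside that range. The class's rule gives a further step's reaction energy with zero-point energy as its electronic reaction energy plus 2.9 kcal/mol, give or take 0.2 kcal/mol, that range's farthest reach from its median; what the margin covers is the correction's spread, not the error of a reaction energy. Here the rule by the count of molecules yields -19.4 kcal/mol and the calculation -21.1 kcal/mol: a gap of 1.7 kcal/mol, outside that rule's margin of 1.1 kcal/mol. By the class's median, -23.9 kcal/mol plus 2.9 kcal/mol, the estimate for this step is -21.0 kcal/mol: a gap of 0.1 kcal/mol to the computed -21.1 kcal/mol, inside the class's margin of 0.2 kcal/mol; of the two the class's rule lands nearer.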